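`C=[C:8](C/[C:4](C)=[CH:1]/N)[O:6]N`

What sits at the reacting atoms as drawn? In the open-chain reactant, C8 carries a terminal methylene by a double bond and an aminooxy group through O6. A methylene bridge links C8 to C4. C4 carries a methyl group and shares a double bond with C1, and C1 carries an amino group and one hydrogen. The reaction is `C=[C:8](C/[C:4](C)=[CH:1]/N)[O:6]N>>C=[C:8]1C[C@@:4]1(C)[C@H:1](N)[O:6]N`.

A class here gathers steps in which the same bonds change; in this step a carbon-carbon bond forms, a carbon-oxygen bond forms, a carbon-oxygen bond breaks and a carbon-carbon double bond becomes a single bond; its fellow members are steps that start from one molecule, from a public data set, recomputed here. The sorting looks at the changing bonds and at which of them share an atom, at nothing beyond in the molecule; the members hold up to 10 non-hydrogen atoms.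

Which bonds change, and between which atoms? C8-C4 forms, joining the two carbons on either side of the methylene bridge. The C8-O6 bond breaks, and O6 finds a new partner as C1-O6 forms. C4-C1 drops to a single bond. At the saddle point, C8, C4, C1 and O6 form a ring of four atoms.

What is new in the product? The product `C=[C:8]1C[C@@:4]1(C)[C@H:1](N)[O:6]N` is an isomer of the reactant, and it holds a three-membered carbon ring made of C8, C4 and the bridging methylene. C8 now bears no oxygen, and C4 now bears C1 as a substituent outside the ring. C1 now bears the aminooxy group through O6, next to its amino group and hydrogen. C4 and C1 are both drawn as stereocentres.

Barriers from the minimum at the reactant end of the path, in electronic energy, in the gas phase, on geometries optimised at B3LYP-D3(BJ)/def2-SVP.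

76.0 kcal/mol at B3LYP-D3(BJ)/def2-SVP, 80.2 kcal/mol at ωB97M-V/def2-TZVP: this step's barrier moves by +4.2 kcal/mol between the two. That move has a median of +0.1 kcal/mol in its class (125 steps computed alike) and runs from -1.9 kcal/mol to +3.1 kcal/mol in eight of ten: this step lies over the upper end of that span. The class's median move is small, +0.1 kcal/mol, so it is the allowance that counts; for a next step of this class computed alike, add the class's median to its barrier at B3LYP-D3(BJ)/def2-SVP and allow 3.0 kcal/mol either way for the barrier at ωB97M-V/def2-TZVP: eight of ten or more of the counted steps lay inside. With nothing added this step's barriers at B3LYP-D3(BJ)/def2-SVP and at ωB97M-V/def2-TZVP lie 4.2 kcal/mol apart; with the median added the sum reads 76.1 kcal/mol and misses by 4.1 kcal/mol: outside the allowance. This step is itself among the 125 steps counted.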